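Take the structures the forecaster saw: `c1(-c2nc(sc2)NC(C[S:7][CH2:1])=O)ccccc1.c1ccc(cc1)S(=O)(=O)[CH:2]=[CH2:4]>>c1ccc(S([CH:2][CH2:4][CH2:1][S:7]CC(Nc2nc(cs2)-c2ccccc2)=O)(=O)=O)cc1`. The forecaster thought that the lone pairs on S7 would make the radical at C1 fairly nucleophilic. What happens here is an attack of a carbon radical on an alkene bearing an acceptor group. The forecaster reasoned that the sulfonyl group should lower the acceptor orbital of the alkene, so polar effects should favour attack at C4.

What could hold the addition back? The forecaster argued that S7 should stabilise the radical at C1, and that this stabilisation would be lost on addition. That loss should leave the radical less reactive than a simple alkyl radical, and it should reduce the driving force somewhat.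

Would the step still give out energy? The forecaster expected a clearly exothermic step because a carbon-carbon sigma bond would replace a pi bond. It expected a long forming bond C1-C4 in the transition structure as a result.

And how high should the barrier be? The forecaster assumed that the partners would be held together by contacts from the amide group and between the aromatic rings. It reasoned that some of those contacts would have to be given up to bring C1 to C4. The forecaster reasoned that the penalty for ordering should be small because the partners would be associated, and that stiffening the soft modes should add to the climb.

Now to the calculation. OrbMol v2 (a neural network potential) yielded the energies and geometries. Numbers mean gas-phase free energy (298 K, 1 atm, low modes after Grimme), measured from the partners' complex.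

Look at the two bonds that flank the new one: you find a C4-C2 length of 1.32 Å at the reactant end of the path and S7-C1 measuring 1.70 Å at the path's reactant end. And on the other side of the step? There you have a C4-C2 length of 1.49 Å at the product end of the path and S7-C1 measuring 1.81 Å at the path's end, beside a C1-C4 distance of 1.53 Å at the product end.

Between these two pictures stands a third, with C4-C2 of length 1.36 Å in the transition state and S7-C1 measuring 1.73 Å in the transition structure. What about the bond that forms? Here you have a C1-C4 length of 2.21 Å at the saddle. The guess of 2.30 Å for C1-C4 turned out 0.09 Å too long.

Now the energies. Set the two sides of the step against each other and you get a reaction energy that comes to -13.8 kcal/mol between the minima at either end. And the climb itself? The step has to clear a 14.9 kcal/mol barrier. The blind forecast of 9.0 kcal/mol for the barrier turned out 5.9 kcal/mol too low. Just one starting arrangement and conformer of the partners was followed. The potential stands in for ωB97M-V/def2-TZVPD.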